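The question is which bonds change between the labelled atoms in `CO[C:8]1=[CH:7][C@H:2]2[O:6][C:5](=O)[C@@H:10]1[C:3](SC)=[C:11]2C>>CO[c:8]1[cH:7][cH:2][c:11](C)[c:3](SC)[cH:10]1.O=[C:5]=[O:6]`, and how high the barrier of this step is. C8 carries the methoxy group and is doubly bonded to C7, which carries a hydrogen. C3 carries the methylthio group and is doubly bonded to C11, which carries the methyl group. The bridgehead carbons C2 and C10 each carry a hydrogen: C2 is bonded to C7 and C11, and C10 to C8 and C3. A lactone bridge spans them, with O6 on C2 and the carbonyl carbon C5 on C10. As drawn, from left to right, this step is a retro-Diels-Alder loss of carbon dioxide from the bicyclic adduct of a 2-pyrone and an alkyne. Two bonds break, C10-C5 and C2-O6, and these are the two links that hold the bridge on the six-membered carbon ring of C2, C7, C8, C10, C3 and C11. C5 and O6 leave as carbon dioxide, in which O6-C5 rises to a double bond. New in `CO[c:8]1[cH:7][cH:2][c:11](C)[c:3](SC)[cH:10]1` is the benzene ring, where C2 and C10 each bear one hydrogen as their sole substituent. Barriers from the reactant at its lowest located minimum, in electronic energy, in the gas phase, on geometries optimised at B3LYP-D3(BJ)/def2-SVP. +5.2 kcal/mol: by so much this step's barrier moves from B3LYP-D3(BJ)/def2-SVP, 12.1 kcal/mol, to ωB97M-V/def2-TZVP, 17.3 kcal/mol. In its class, 357 steps computed alike, the same change comes to +4.8 kcal/mol in the median and to between +4.3 kcal/mol and +5.3 kcal/mol in eight of ten: this step lies inside that span. In eight of ten or more of these steps the class's median, added to the barrier at B3LYP-D3(BJ)/def2-SVP, gave the barrier at ωB97M-V/def2-TZVP to within 0.5 kcal/mol: on a next step of the class computed alike allow for that much. This step's own barriers, 12.1 kcal/mol at B3LYP-D3(BJ)/def2-SVP and 17.3 kcal/mol at ωB97M-V/def2-TZVP, differ by 5.2 kcal/mol; once the median is added the distance is 0.4 kcal/mol (the sum: 16.9 kcal/mol): within the allowance. This step belongs to the 357 steps counted.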